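Look at the step first: `[Pd+:2]([c:4]1ccc2c(c1)C(n1ccccc1=O)=CC(C)(C)[C@@H]2OC)(<-[P:3](C)(C)C)<-[OH:6][B-:1]1([c:5]2ccc(F)cc2)OCCO1>>[Pd:2]([c:4]1ccc2c(c1)C(n1ccccc1=O)=CC(C)(C)[C@@H]2OC)(<-[P:3](C)(C)C)([c:5]1ccc(F)cc1)<-[OH:6][B:1]1OCCO1`

Start at the methoxy group at the far end of the drawing. It sits on a ring carbon, and the next carbon along carries a pair of methyl groups. Walk on and you reach a ring double bond, whose far carbon holds a pyridone ring through its nitrogen. This carbon ring is fused to a benzene ring, and the benzene ring reaches the metal through C4. Pd2 carries trimethylphosphine through P3. The remaining neighbour of Pd2 is O6, a hydroxyl oxygen that also sits on B1. Around B1 you find O6, the fluorophenyl group through C5, and both oxygens of a glycol ring. The drawing puts a positive charge on Pd2 and a negative charge on B1. What is going on here? What happens here is the transmetalation of an aryl boronate to palladium. Which bonds change? One bond is made, Pd2-C5, and one is lost, C5-B1.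

The forecaster saw only this drawing and read it as a cationic palladium paired with an anionic boron through the bridging O6, with the site opposite P3 open or only weakly occupied. That vacancy lies next to O6, the forecaster reasoned, so C5 should swing into it through a compact ring of Pd2, O6, B1 and C5 while the glycol ring stays intact. An electron-rich boronate and an electrophilic metal should make this easy, the forecaster thought, but the strained ring and the reorganising aryl group should leave a modest barrier. The forecaster pictured a fairly central saddle point, with the boron bond stretched part of the way and the metal bond still longer than its final value. The forecaster then expected a clearly exothermic step, as a strong metal-aryl bond forms, the charge separation is neutralised and boron regains a neutral trigonal form. The adjacent aryls and O6 as a weak donor opposite C4, the forecaster added, should offset some of that gain.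

Now turn to the calculation, and begin with its ground rules. Gas phase and electronic energy hold throughout, and the start of the step is the zero. OrbMol v2 mimics ωB97M-V/def2-TZVPD; it is a neural network potential and no DFT calculation; only one starting conformer was followed. How tall is the climb? The path passes through a saddle point 12.6 kcal/mol above the start. On the barrier the forecaster said 11.0 kcal/mol, which is 1.6 kcal/mol too low. And the two ends? 0.3 kcal/mol parts the two ends, which count as level. For end minus start the guess was -14.0 kcal/mol, 13.7 kcal/mol too low.

What does the saddle point look like? At the saddle point the four atoms on Pd2 pair off, C5 across from P3 and O6 across from C4. Pd2-C5 moves from 2.32 Å through 2.15 Å at the saddle point to 2.04 Å. The forecast of 2.24 Å for the forming bond at the saddle point was 0.09 Å too long. At the start C5-B1 is 1.64 Å, at the saddle point 2.04 Å. For the breaking bond at the saddle point the guess was 1.80 Å, 0.24 Å too short. What happens in the ring of Pd2, O6, B1 and C5? B1-O6 moves from 1.56 Å through 1.46 Å at the saddle point to 1.39 Å. The angle Pd2-C5-B1 goes from 87° at the start to 75° at the saddle point. Pd2-O6 goes from 2.12 Å at the start to 2.17 Å at the saddle point. And the remaining bonds on the metal? Pd2-P3 goes from 2.22 Å at the start to 2.28 Å at the saddle point and to 2.35 Å at the end. Pd2-C4 reads 1.98 Å at the saddle point, against 1.98 Å at the start and 1.97 Å at the end. How the boronate binds, and what follows this step, was not computed.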